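Notes to self on the amino shift in `C=[C:5](C)[N:2](OC)[CH2:7][NH2:8]`. Start with what sits where. N2 carries three things: a methoxy group, the methylene carbon C7, and the alkene carbon C5. C5 in turn carries a methyl group and is double-bonded to a terminal methylene. C7 is the bridge between N2 and the primary amine nitrogen N8. So the chain N8, C7, N2, C5 is already there in the drawn structure, and only one contact is needed to close it into a ring.

The products are `C=[C:5](C)[NH2:8]` and `[CH2:7]=[N:2]OC`. Reading the two sides against each other: C5-N8 forms, N2-C5 breaks, C7-N8 breaks, and C7-N2 rises to a double bond. The reacting atoms form a ring of four atoms at the transition state. The whole step written out is `C=[C:5](C)[N:2](OC)[CH2:7][NH2:8]>>C=[C:5](C)[NH2:8].CO[N:2]=[CH2:7]`.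

What would one say from the structures alone? The forecaster reasoned that a ring this small gives poor orbital overlap and should be costly to pass through. It thought that the methoxy group on N2 would help N2 leave C5, but that this help would be limited. The forecaster judged C5 to be a poor target for the lone pair on N8, since it pictured the lone pair on N2 feeding into the alkene. The methyl group on C5 was expected to add a bit of electron donation, which should also work against the new bond. From these points the forecaster concluded that the barrier should be high. For the motion, the forecaster pictured N8 leaning over to C5 so that this bond would start to form while the link from N8 to C7 would stretch more slowly. It expected a saddle point roughly midway, and a single pass through one transition state with no resting place.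

Now the computed path. Conventions, once: barriers are counted from the minimum at the reactant end of the path; unless something else is named they are given in electronic energy, in the gas phase, at B3LYP-D3(BJ)/def2-SVP; charges are IAO charges and bond orders are Wiberg bond orders in the IAO basis.

Look at the four-atom chain at the reactant end of the bond-changing stretch, and in particular at how close N8 already stands to C5: 2% into the stretch of the path in which the bonds change, the electronic energy at B3LYP-D3(BJ)/def2-SVP in the gas phase stands at 29.9 kcal/mol above the minimum at the reactant end of the path; C5-N8 is 2.13 Å long (bond order 0.10), N2-C5 is 1.53 Å long (0.96), C7-N8 is 1.44 Å long (1.03).

Next thing to check is the top. The climb comes out as a 68.0 kcal/mol barrier in electronic energy above the minimum at the reactant end of the path at B3LYP-D3(BJ)/def2-SVP in the gas phase. On the same geometries, the second method has a 66.9 kcal/mol barrier in electronic energy above the minimum at the reactant end of the path at ωB97M-V/def2-TZVP//B3LYP-D3(BJ)/def2-SVP in the gas phase. On the height, the blind forecast of 43.0 kcal/mol for the barrier in electronic energy above the minimum at the reactant end of the path at B3LYP-D3(BJ)/def2-SVP in the gas phase came out 25.0 kcal/mol too low.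

Where on the stretch is that top? The transition state comes at 37% of the stretch of the path in which the bonds change. The blind forecast that the transition state would be central holds: judged by how far the bond changes have come, the transition state is central.

Which of the bonds to N8 goes when? C5-N8 reaches half of its change at 31% of the stretch of the path in which the bonds change, and C7-N8 reaches half of its change at 65% of that stretch. As for the sequence, the blind forecast that C5-N8 would change before C7-N8 along the path holds: along the path C5-N8 changes before C7-N8. For the other breaking bond, along the path N2-C5 changes before C7-N8.

Is there any pause in between? With regard to the shape of the path, the blind forecast that the path would run in one stage holds: along the path the bonds change in one stage.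

Finally the product end, where the thing to look at is how the two fragments stand apart and what N8 has become attached to: 99% into the stretch of the path in which the bonds change, the electronic energy at B3LYP-D3(BJ)/def2-SVP in the gas phase stands at 22.7 kcal/mol above the minimum at the reactant end of the path; C5-N8 is 1.41 Å long (bond order 1.08), N2-C5 is 2.63 Å long (0.01), C7-N8 is 2.27 Å long (0.10).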